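`CC(C)/[CH:3]=[S+:6]/[O-:2].CN(C)C(=O)[CH:7]=[CH2:8]>>CC(C)[C@@H:3]1[S:6][O:2][CH2:8][C@H:7]1C(=O)N(C)C`

`CC(C)/[CH:3]=[S+:6]/[O-:2].CC(C)O[CH:7]=[CH2:8]>>CC(C)O[C@H:7]1[C@H:3](C(C)C)[S:6][O:2][CH2:8]1`

Taken from left to right as drawn, the one reaction is a 1,3-dipolar cycloaddition of a sulfine (a thiocarbonyl oxide) to an alkene and so is the other.

Same in the dimethylcarbamoyl member and the isopropoxy member: the left-hand side holds two molecules, and one of them is the identical sulfine, with an isopropyl group on C3, C3 double-bonded to a positively charged S6, and S6 carrying a negatively charged O2. The second molecule in each case is an alkene, C7 double-bonded to C8, with C8 a methylene end. The right-hand side is one neutral molecule with a ring of five atoms, running C3, S6, O2, C8, C7 and back to C3. Two bonds are new, C3-C7 and O2-C8, the same pair in both members. C3-S6 drops to a single bond, and so does C7-C8. The formal charges on S6 and O2 are gone. The one changed group is the substituent on C7. In the dimethylcarbamoyl member, C7 carries the carbonyl carbon of that group; in the isopropoxy member, C7 carries the oxygen of that group. On both sides each group sits directly on C7, an atom whose bonds change: an alkene carbon on the left, a ring carbon bonded to C3 and C8 on the right.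

Only the level changes; the reaction energies stay electronic and in the gas phase; at neither level is a structure relaxed again: reactants and products stand as optimised at B3LYP-D3(BJ)/def2-SVP; for both members the reaction energy is taken between the separate, relaxed molecules of the two sides, right-hand side less left-hand side; lower means further towards the negative; at 1.0 kcal/mol or less apart, two reaction energies are too close to call. Taken at B3LYP-D3(BJ)/def2-SVP, the reaction energy is -45.3 kcal/mol in the dimethylcarbamoyl member's case and -39.6 kcal/mol in the isopropoxy member's: a difference of 5.7 kcal/mol, and the dimethylcarbamoyl member lies lower. The dimethylcarbamoyl member's reaction energy at ωB97M-V/def2-TZVP amounts to -36.6 kcal/mol, the isopropoxy member's to -31.1 kcal/mol; the dimethylcarbamoyl member's reaction energy is the lower of the two, by 5.5 kcal/mol. Subtracting the dimethylcarbamoyl member's reaction energy from the isopropoxy member's gives the energy of a formal exchange: the isopropoxy member's reaction forwards, the dimethylcarbamoyl member's backwards. The shifts from B3LYP-D3(BJ)/def2-SVP to ωB97M-V/def2-TZVP are +8.7 kcal/mol (the dimethylcarbamoyl member) and +8.5 kcal/mol (the isopropoxy member); the difference was +5.7 kcal/mol and becomes +5.5 kcal/mol: a change of 0.2 kcal/mol. In this class, where 480 pairs of 376 reactions are counted, a pair's difference changes by a median of 0.8 kcal/mol, against 8.2 kcal/mol for a reaction energy alone, both as sizes; in eight pairs out of ten the change is 1.7 kcal/mol or less; a lower member is named at B3LYP-D3(BJ)/def2-SVP in 374 pairs; at ωB97M-V/def2-TZVP that member stays lower in 318, gives way in 3, and the call is too close in 53; this pair is part of that count. If a further pair from the class is to be judged, estimate the difference at ωB97M-V/def2-TZVP by the one at B3LYP-D3(BJ)/def2-SVP; eight times out of ten the two lie within 1.7 kcal/mol; in 318 of the 374 ranked pairs the lower member stays the same; for a single reaction energy the median shift is 8.2 kcal/mol, two times the difference's 0.8 kcal/mol or more; the accuracy of either level is not what these counts test. The rule, applied to this pair, misses by 0.2 kcal/mol, within the 1.7 kcal/mol allowed; and the dimethylcarbamoyl member keeps the lower reaction energy from B3LYP-D3(BJ)/def2-SVP to ωB97M-V/def2-TZVP.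

How often such an estimate holds was counted on some computed cases of the class; for further cases it may hold less often.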